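The forecaster thought at once of a ring closure in which both new bonds would form in one go. The drawn structures show what has to happen. Partner A is `[CH2-:6][N+:7]#[C:5]c1ccc(F)cc1`, which bears C5, C6 and N7, and partner B is `[CH:3]#[C:1]C(F)(F)F`, which bears C1 and C3. In partner A the methylene end C6 carries the formal negative charge, N7 the positive one, and C5 is the carbon that bears the fluorophenyl ring. In partner B the carbon C1 bears the trifluoromethyl group and C3 is the terminal carbon with its hydrogen. C5-C3 forms and C6-C1 forms, so a five-membered ring closes in the product `Fc1ccc(C2=NCC(C(F)(F)F)=C2)cc1`.

The forecaster reasoned that electrons would flow from the three-atom unit into the empty orbital of the alkyne. It reasoned that the trifluoromethyl group should pull that orbital down, so that the barrier should be low. The forecaster expected some cost all the same, because the straight three-atom unit would have to bend at nitrogen and the alkyne would have to bend at both ends. The forecaster argued, probably mistakenly since the aryl-bearing carbon is usually the more nucleophilic end of a nitrile ylide like partner A, that the methylene carbon should pair best with the terminal alkyne carbon, whereas this path would join it to the substituted one. That supposed mismatch was expected to put something on top of the barrier. On the same premise, the forecaster thought that C6 should still be the livelier end, so that C6-C1 should be the shorter of the two contacts and C5-C3 the longer. The forecaster expected a large release of energy, and for that reason it expected an early transition state with both new bonds still long.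

Now to the optimised saddle point, beginning with its geometry. On the side of the aryl-bearing carbon the structure has C5-C3 measuring 2.51 Å at the transition state. The forecast of 2.45 Å for C5-C3 is 0.06 Å shorter than the calculated value and counts as a hit. On the methylene side the same structure shows C6-C1 measuring 2.56 Å. As to this second distance, the forecast of 2.25 Å for C6-C1 is 0.31 Å shorter than the calculated value. Put side by side, C6-C1 at the transition state, 2.56 Å, is longer than C5-C3, 2.51 Å. For reference, the finished ring has C5-C3 measuring 1.48 Å at the product end of the path and C6-C1 measuring 1.50 Å.

The next question is how much bonding there already is across these gaps. A word on definitions: charges are IAO charges and bond orders are Wiberg bond orders in the IAO basis, at B3LYP-D3(BJ)/def2-SVP. At the saddle point the analysis finds C5-C3 with a bond order of 0.19 at the transition state and C6-C1 with a bond order of 0.16. The old triple bond of the alkyne appears as C3-C1 with a bond order of 2.66. In terms of progress, on average the two forming bonds stand at 16% of their change in bond order. Where the saddle point sits on the path: the blind forecast that the transition state would be early holds: the transition state is early. Charge has moved as well, and partner A has given up 0.15 e of charge at the transition state. The orbital energies of the two molecules go with that direction, because the gap from the HOMO of partner A to the LUMO of partner B at B3LYP-D3(BJ)/def2-SVP, 5.2 eV, is smaller than the gap from the HOMO of partner B to the LUMO of partner A at B3LYP-D3(BJ)/def2-SVP, 7.3 eV.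

What remains is the energy. By way of convention, what follows is electronic energy at ωB97X-D/def2-TZVP on geometries from B3LYP-D3(BJ)/def2-SVP in the gas phase wherever nothing else is named, with each barrier counted from the separated molecules. The ring closure as a whole comes with a -102.7 kcal/mol reaction energy in electronic energy between the separate, relaxed molecules of the two sides at ωB97X-D/def2-TZVP//B3LYP-D3(BJ)/def2-SVP in the gas phase. Bending the two molecules has its price, and the electronic distortion energy of partner A at B3LYP-D3(BJ)/def2-SVP in the gas phase, 6.4 kcal/mol, and that of partner B, 5.6 kcal/mol, are about the same. Against this cost stands an electronic interaction energy of -13.2 kcal/mol between the two distorted partners at the transition state at B3LYP-D3(BJ)/def2-SVP in the gas phase. On the geometry level itself the result is a -1.2 kcal/mol barrier in electronic energy above the separated molecules at B3LYP-D3(BJ)/def2-SVP in the gas phase. The single-point energy on the same structures leaves a 3.1 kcal/mol barrier in electronic energy above the separated molecules at ωB97X-D/def2-TZVP//B3LYP-D3(BJ)/def2-SVP in the gas phase. For the height of the climb, the blind forecast of 11.0 kcal/mol for the barrier in electronic energy above the separated molecules at ωB97X-D/def2-TZVP//B3LYP-D3(BJ)/def2-SVP in the gas phase lies 7.9 kcal/mol over the calculated value.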